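Start with what the forecaster could see, which is what you can see now: two structures, the bonds that change, and no number from any calculation. Here is the reaction as drawn: `COC(=O)[c:7]1[cH:4][cH:2]oc(=O)[cH:1]1.CO[C:6]#[C:8]C>>COC(=O)[C:7]1=[CH:4][C@@H:2]2OC(=O)[C@H:1]1[C:6](OC)=[C:8]2C`. As drawn, from left to right, this step is a Diels-Alder reaction of a 2-pyrone with an alkyne. Partner A is `COC(=O)[c:7]1[cH:4][cH:2]oc(=O)[cH:1]1`, which bears C1, C2, C4 and C7, and partner B is `C[C:8]#[C:6]OC`, which bears C6 and C8.

Read the drawing with me before you reach for anything else. The ring of partner A has six atoms. C7 carries the ester group, C1 stands next to the lactone carbonyl, and C2 stands next to the ring oxygen. In partner B, C6 carries the methoxy group and C8 carries the methyl group. What has to happen? C1 joins C6 and C2 joins C8, so two bonds form. In the product the lactone link remains as a bridge between C1 and C2, and double bonds are drawn at C7-C4 and C6-C8.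

So what did the forecaster make of this? It reasoned that the lactone carbonyl and the ester group would pull electron density out of the pyrone ring. It reasoned that the methoxy group on C6 would push electron density onto C8. C8 should then be the nucleophilic end of partner B. C2 should be the most electrophilic end of the diene, sitting at the far end of the chain that starts at the lactone carbonyl. The forecaster expected C2-C8 to be the short forming bond at the transition state. It expected C1-C6 to stay long because C6 should be the less nucleophilic end of the alkyne. And the cost of getting there? The forecaster expected two charges on the barrier: the pyrone would give up its delocalization, and the alkyne would have to bend its substituents back. The match between the partners should win some of that back. The forecaster concluded that lopsided bond formation and a partly distorted diene would place the transition state centrally on the path.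

Now open the calculation. The path runs in one stage. Take C1-C6 to begin with. In the optimised structure you find C1-C6 at 2.20 Å at the transition state. The forecast of 2.62 Å for C1-C6 was 0.42 Å too long. The other new bond comes out with C2-C8 at 2.32 Å. The forecast of 2.15 Å for C2-C8 was 0.17 Å too short. Put the two side by side, and C2-C8 at the transition state, 2.32 Å, is longer than C1-C6, 2.20 Å. For scale, the product has C1-C6 at 1.53 Å at the product end of the path and C2-C8 at 1.53 Å.

How far have the bonds come at the saddle point? By bond order is meant the Wiberg bond order in the IAO basis, by charge the IAO charge, at B3LYP-D3(BJ)/def2-SVP. The two new bonds show a bond order of 0.31 for C1-C6 at the transition state and a bond order of 0.28 for C2-C8. Along the ring you can read a bond order of 1.37 for C1-C7, a bond order of 1.36 for C7-C4 and a bond order of 1.43 for C4-C2. In partner B the calculation has a bond order of 2.31 for C6-C8. Against the full change from one end of the path to the other, C1-C6 stands at 32% of its change in bond order, and C2-C8 stands at 28% of its change in bond order. As a single figure, the two forming bonds have made 30% of their change in bond order on average. The blind forecast that the transition state would be central does not hold: this is an early transition state.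

What about the orbitals of the two partners? The gap from the HOMO of partner B to the LUMO of partner A at B3LYP-D3(BJ)/def2-SVP, 3.5 eV, is smaller than the gap from the HOMO of partner A to the LUMO of partner B at B3LYP-D3(BJ)/def2-SVP, 8.4 eV.

Now for the energies. Unless something else is named, an energy here is a free energy (harmonic, 1 M) at ωB97M-V/def2-TZVP on geometries from B3LYP-D3(BJ)/def2-SVP in the gas phase, and a barrier is counted from the complex of the two partners. Over the whole step the calculation gives a reaction energy of -32.7 kcal/mol in free energy (harmonic, 1 M) between the minima at the two ends of the path at ωB97M-V/def2-TZVP//B3LYP-D3(BJ)/def2-SVP in the gas phase. What does the saddle point cost, split into its parts? The 16.9 kcal/mol of electronic energy to distort partner A, the 16.0 kcal/mol of electronic energy to distort partner B and the electronic interaction energy of -15.3 kcal/mol between them add up to the barrier of 17.6 kcal/mol in electronic energy above the separated molecules at B3LYP-D3(BJ)/def2-SVP in the gas phase. And how high is the climb from the complex? You arrive at a barrier in free energy (harmonic, 1 M) above the complex of the two partners at ωB97M-V/def2-TZVP//B3LYP-D3(BJ)/def2-SVP in the gas phase that comes to 31.2 kcal/mol. The blind forecast of 24.5 kcal/mol for the barrier in free energy (harmonic, 1 M) above the complex of the two partners at ωB97M-V/def2-TZVP//B3LYP-D3(BJ)/def2-SVP in the gas phase was 6.7 kcal/mol too low.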